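`O=[N+]([O-])c1ccc([C@@H:7]2[CH:8]=[CH:6][O:3]2)cc1`

Looking at this as someone who makes molecules, I start with what hangs on the small ring. C7 carries one hydrogen and a benzene ring, and that benzene ring has a nitro group para to C7. C7 is also bonded to O3 and to C8. O3 links C7 to C6, while C6 and C8 each hold one hydrogen and share a carbon-carbon double bond. The small ring has four members, one of them oxygen. The atoms of that ring carry labels; the benzene ring and the nitro group carry none, and both appear unchanged on the two sides of the arrow.

The reaction as drawn is `O=[N+]([O-])c1ccc([C@@H:7]2[CH:8]=[CH:6][O:3]2)cc1>>O=[N+]([O-])c1ccc(/[CH:7]=[CH:8]/[CH:6]=[O:3])cc1`.

As drawn, from left to right, this step is a four-electron ring opening of a 2H-oxete.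

Reading the two sides against each other, O3-C7 breaks, O3-C6 rises to a double bond, C8-C7 rises to a double bond, and C6-C8 drops to a single bond. On the right-hand side C6 is an aldehyde carbon, and the chain of C6, C8 and C7 runs straight from that aldehyde to the benzene ring.

That leaves open how the path runs and how high it climbs. For the numbers, what follows is electronic energy at B3LYP-D3(BJ)/def2-SVP in the gas phase wherever nothing else is named, with each barrier counted from the minimum at the reactant end of the path. Bond orders are Wiberg bond orders in the IAO basis and charges are IAO charges.

Where does the transition state lie? The transition state lies at 56% of the stretch of the path in which the bonds change.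

How far have the bond changes come there? Judged by how far the bond changes have come, the transition state is central.

How many stages does the path take? Along the path the bonds change in one stage.

And where does the one bond that breaks reach the middle of its change? O3-C7 reaches half of its change at 58% of the stretch of the path in which the bonds change.

What is left of O3-C7 at the transition state? 56% into the stretch of the path in which the bonds change, the electronic energy at B3LYP-D3(BJ)/def2-SVP in the gas phase stands at 18.6 kcal/mol above the minimum at the reactant end of the path; O3-C7 is 1.97 Å long (bond order 0.51).

How high is that climb? The calculation gives an 18.6 kcal/mol barrier in electronic energy above the minimum at the reactant end of the path at B3LYP-D3(BJ)/def2-SVP in the gas phase. Beside it stands a 22.7 kcal/mol barrier in electronic energy above the minimum at the reactant end of the path at ωB97M-V/def2-TZVP//B3LYP-D3(BJ)/def2-SVP in the gas phase.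

And what is left of O3-C7 at the last point of the stretch worth checking? 94% into the stretch of the path in which the bonds change, the electronic energy at B3LYP-D3(BJ)/def2-SVP in the gas phase stands at 7.2 kcal/mol above the minimum at the reactant end of the path; O3-C7 is 2.24 Å long (bond order 0.14).

The point at 94% of that stretch is not the path's end: its energy stands 39.3 kcal/mol above the minimum at the product end of the path. The step comes with a reaction energy in electronic energy between the minima at the two ends of the path at B3LYP-D3(BJ)/def2-SVP in the gas phase that comes to -32.1 kcal/mol.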